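What could the forecaster see, and what not? It saw the two structures, the bonds that change, the level and the medium, and it saw no number of the calculation. The reaction as drawn is `Clc1ccccc1[C:8]([CH:5]=[C:4]=[O:6])=[O:10].C1C[C:7](=[O:3])C1>>Clc1ccccc1[C:8]1=[CH:5][C:4](=[O:6])[O:3][C:7]2(CCC2)[O:10]1`.

The step drawn here, read from left to right, is a [4+2] cycloaddition of an alpha-oxoketene with a carbonyl compound to a 1,3-dioxin-4-one.

Which atoms does each molecule bring? Partner A is `[O:6]=[C:4]=[CH:5][C:8](=[O:10])c1ccccc1Cl`, which bears C4, C5, O6, C8 and O10, and partner B is `[O:3]=[C:7]1CCC1`, which bears O3 and C7. In partner A a chlorophenyl ring is attached to C8, which carries O10 as a carbonyl oxygen and is bonded to C5; C5 is doubly bonded to C4, and C4 is doubly bonded to O6. In partner B, C7 belongs to a four-membered ring and is doubly bonded to O3.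

Which bonds have to change? Two bonds form, O10-C7 and C4-O3. C8-C5 rises to a double bond, and O10-C8, C5-C4 and C7-O3 each drop to a single bond. The product has a six-membered ring with two ring oxygens, and that ring shares one carbon with the four-membered ring.

What should happen along the way? The forecaster reasoned that the cumulated oxygen and the conjugated aryl ketone would make C4 strongly electrophilic. O3 was expected to reach toward C4 ahead of anything else. The forecaster argued that O10 would be a weak nucleophile. It reasoned that C7 would become strongly electrophilic only once O3 had begun donating into C4. O10-C7 was therefore expected to lag. The forecaster pictured C4-O3 close to a true bond at the transition state and O10-C7 still long. The forecaster concluded that the transition state would be central, since one bond would be nearly made while the other would be barely begun. As for the climb, the forecaster reasoned that two molecules associating would lose translational and rotational entropy. It expected that loss to add a penalty on top of the electronic barrier.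

How long are the forming bonds at the saddle point? As a yardstick for the bond to C4, the calculation has a C4-O3 distance of 1.38 Å at the product end of the path. Against that stands a C4-O3 distance of 1.92 Å at the transition state. The forecast of 1.85 Å for C4-O3 came out 0.07 Å too short, which counts as a hit.

The bond to C7 has its own yardstick, an O10-C7 distance of 1.43 Å at the product end of the path. The saddle point carries an O10-C7 distance of 2.23 Å at the transition state. The forecast of 2.25 Å for O10-C7 came out 0.02 Å too long, which counts as a hit.

A word on terms comes next: by bond order is meant the Wiberg bond order in the IAO basis, by charge the IAO charge, at B3LYP-D3(BJ)/def2-SVP. How far, then, have the bonds come? The two new links stand at a bond order of 0.32 for C4-O3 at the transition state and a bond order of 0.14 for O10-C7. Within partner A, the optimised structure has a bond order of 1.23 for C8-C5, a bond order of 1.59 for O10-C8 and a bond order of 1.42 for C5-C4. Partner B has a bond order of 1.65 for C7-O3. Measured along the path, C4-O3 has made 32% of its change in bond order, and O10-C7 has made 16% of its change in bond order. The two forming bonds have made 24% of their change in bond order on average. The saddle point also has a synchronicity of 0.65 at the transition state. The blind forecast that the transition state would be central does not hold: this is an early transition state.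

Has charge moved between the partners? Partner A has taken up 0.15 e of charge at the transition state, and partner B has given up 0.15 e of charge at the transition state.

Now the energies. Unless something else is named, an energy here is a free energy (low modes after Grimme, 1 M) at ωB97M-V/def2-TZVP on geometries from B3LYP-D3(BJ)/def2-SVP in the gas phase, and a barrier is counted from the separated molecules. What does it cost to bend each partner into its shape at the saddle point? The electronic distortion energy of partner A at B3LYP-D3(BJ)/def2-SVP in the gas phase, 16.3 kcal/mol, is larger than that of partner B, 2.9 kcal/mol. Against that cost stands an electronic interaction energy of -21.6 kcal/mol between the two distorted partners at the transition state at B3LYP-D3(BJ)/def2-SVP in the gas phase.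

Where does the step end? For the step as a whole, the calculation has a reaction energy of -11.0 kcal/mol in free energy (low modes after Grimme, 1 M) between the separate, relaxed molecules of the two sides at ωB97M-V/def2-TZVP//B3LYP-D3(BJ)/def2-SVP in the gas phase.

And how high is the climb? With the saddle point and the minima on both sides kept as optimised at B3LYP-D3(BJ)/def2-SVP, the barrier in free energy (low modes after Grimme, 1 M) above the separated molecules in the gas phase comes to 11.8 kcal/mol at B3LYP-D3(BJ)/def2-SVP, 16.3 kcal/mol at B3LYP-D3(BJ)/def2-TZVP, 17.7 kcal/mol at M06-2X/6-311+G(d,p), 19.6 kcal/mol at ωB97X-D/def2-TZVP and 16.9 kcal/mol at ωB97M-V/def2-TZVP. The blind forecast of 23.0 kcal/mol for the barrier in free energy (low modes after Grimme, 1 M) above the separated molecules at ωB97M-V/def2-TZVP//B3LYP-D3(BJ)/def2-SVP in the gas phase came out 6.1 kcal/mol too high.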